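As drawn in `c1cc([N+:4]([CH-:1][CH:2]=[CH2:8])=[CH2:3])ccn1>>c1cc([N:4]2[CH:1]=[CH:2][CH2:8][CH2:3]2)ccn1`, a pyridine ring sits on N4, joined through the ring carbon opposite its own ring nitrogen. As drawn, from left to right, this step is a 1,5-electrocyclisation of a C-vinyl azomethine ylide.

The reactant holds an open chain of five atoms: C3, N4, C1, C2, C8. N4 bears the formal plus charge and three substituents: the pyridine ring, C1 and C3. C3 is a methylene end, double-bonded to N4 and carrying two hydrogens. C1 bears one hydrogen and the formal minus charge, and it links N4 to C2. The two formal charges sit on neighbouring atoms, and the molecule as a whole is neutral. C2 bears one hydrogen and is double-bonded to C8, the second methylene end of the chain. No substituent stands on any chain carbon; hydrogens are all they carry. The pyridine ring lies outside the bonds that change, and its link to N4 is a single bond on both sides of the arrow.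

C3 and C8 stand at the two ends of the chain, separated by N4, C1 and C2, so a bond between them closes a ring of five. One bond forms and none breaks: C3-C8 forms, joining the two methylene ends. N4-C3 drops to a single bond. C2-C8 drops to a single bond. C1-C2 rises to a double bond.

The product has a new five-membered ring, in which N4 bears three single bonds and no formal charge, and C3 and C8 are each a ring methylene group.

Counted from the reactant at its lowest located minimum: electronic energies, gas phase, geometries from B3LYP-D3(BJ)/def2-SVP throughout. This step's barrier is 9.2 kcal/mol at B3LYP/def2-SVP and 8.2 kcal/mol at B3LYP-D3(BJ)/def2-SVP: it moves by -1.0 kcal/mol. That move has a median of -0.5 kcal/mol in its class (93 steps computed alike) and runs from -1.0 kcal/mol to +0.1 kcal/mol in eight of ten: this step lies at the lower edge of that span. The class's median move, -0.5 kcal/mol, is small: what counts on a next step of this class computed alike is the allowance: the barrier at B3LYP/def2-SVP with the median added came within 0.6 kcal/mol of the barrier at B3LYP-D3(BJ)/def2-SVP in eight of ten or more of these steps. This step's own sum, 8.7 kcal/mol, misses its barrier at B3LYP-D3(BJ)/def2-SVP by 0.5 kcal/mol: within the allowance; with nothing added the two barriers lie 1.0 kcal/mol apart; this step is one of the 93 steps counted.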